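A student asks: what happens, bond by bond, in the reaction `[H]/N=[CH:9]\[NH2:8].N[C:2]#[N:5]>>[H]/N=[CH:9]\[C:2](N)=[N:5]/[NH2:8]`, and how high is its barrier?

Let us take it slowly and begin with the drawing. C9 carries one hydrogen, an imine nitrogen and the amino nitrogen N8. C2 is the carbon of the cyano group, and it bears an amino group of its own. N5 is the other end of that cyano group, joined to C2 by a triple bond. On the right-hand side C9 and C2 are joined, N5 carries N8, and C2 and N5 are drawn with a double bond. Two bonds form, C9-C2 and N8-N5, and one breaks, N8-C9. At the transition state the reacting atoms form a ring of four atoms.

Here is what somebody looking only at the structures would say. The forecaster reasoned that N8 would spread its lone pair into the imine, and so mistook C9 for a weak nucleophile, when that donation in fact leaves this carbon a weak electrophile. It argued that the amino group on C2 would push density into the triple bond and deactivate that carbon. Both partners should therefore resist the first contact of the two carbons. The forecaster expected the breaking of N8-C9 to cost a great deal. It judged the barrier to be that of a forbidden-type rearrangement. The forecaster expected C9-C2 to commit first, while N8-C9 would stay intact until the ring was nearly closed. Only then would N8 swing over to N5. The forecaster concluded that the transition state would be late, and that the path would run in two stages.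

Now we can follow the path. For the energies, barriers are counted from the complex of the two partners; unless something else is named they are given in electronic energy, in the gas phase, at B3LYP-D3(BJ)/def2-SVP. For the bonds, bond orders are Wiberg bond orders in the IAO basis.

Keep your eye on C9-C2, N8-N5 and N8-C9: at 1% of the stretch of the path in which the bonds change the electronic energy at B3LYP-D3(BJ)/def2-SVP in the gas phase is 27.4 kcal/mol above the complex of the two partners, with C9-C2 at 2.47 Å (bond order 0.03), N8-N5 at 2.52 Å (0.01), N8-C9 at 1.41 Å (1.09).

Where on the way does the transition state lie? The transition state comes at 42% of the stretch of the path in which the bonds change. The blind forecast that the transition state would be late does not hold: judged by how far the bond changes have come at the transition state, 54% on average (under 40% early, over 60% late), the transition state is central; the per cent of the stretch says where it lies on the way, which is another measure.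

How high is that saddle? The calculation gives a barrier of 89.6 kcal/mol in electronic energy above the complex of the two partners at ωB97M-V/def2-TZVP//B3LYP-D3(BJ)/def2-SVP in the gas phase. Beside it stands a barrier of 85.8 kcal/mol in electronic energy above the complex of the two partners at B3LYP-D3(BJ)/def2-SVP in the gas phase. The blind forecast of 55.0 kcal/mol for the barrier in electronic energy above the complex of the two partners at B3LYP-D3(BJ)/def2-SVP in the gas phase came out 30.8 kcal/mol too low.

Do the bonds change together or one after the other? The blind forecast that C9-C2 would change before N8-C9 along the path holds: along the path C9-C2 changes before N8-C9. Bond by bond, C9-C2 reaches half of its change at 30% of the stretch of the path in which the bonds change; N8-N5 reaches half of its change at 41% of that stretch; N8-C9 reaches half of its change at 51% of that stretch. The blind forecast that the path would run in two stages does not hold: the path runs in one stage.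

Then come the atoms N8, N5 and C9 once more: at 75% of the stretch of the path in which the bonds change the electronic energy at B3LYP-D3(BJ)/def2-SVP in the gas phase is 39.8 kcal/mol above the complex of the two partners, with C9-C2 at 1.51 Å (bond order 0.96), N8-N5 at 1.46 Å (1.00), N8-C9 at 2.15 Å (0.14).

The point at 75% of that stretch is not the path's end: its energy stands 17.7 kcal/mol above the minimum at the product end of the path. The path closes with a reaction energy in electronic energy between the minima at the two ends of the path at B3LYP-D3(BJ)/def2-SVP in the gas phase that comes to 22.1 kcal/mol.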